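The forecaster thought of a single oxygen wandering across an allyl frame when it saw `C[C:1](C)=[CH:6][CH2:4][O:3]O>>C[C:1](C)([O:3]O)[CH:6]=[CH2:4]`. In the reactant O3 is bonded to the primary carbon C4 and to a second oxygen, while C1 carries two methyl groups and a double bond to C6. In the product O3 is bonded to C1, and C6 and C4 share the double bond. So C1-O3 forms, C4-O3 breaks, C1-C6 drops to a single bond and C4-C6 rises to a double bond.

What would the transition state look like? The forecaster pictured O3 bridging the allyl unit in a four-centre arrangement. It expected the oxygen to stay roughly equidistant from the two termini. The three carbons should share partial allylic delocalisation in that arrangement.

What would such a shift cost? The forecaster reasoned that a concerted shift of this kind would be geometrically awkward and electronically unfavourable. It argued that the allyl fragment would have to bend to let a terminal lobe overlap with the migrating oxygen. It thought that the oxygen lone pairs could only partly make up for this. The two methyl groups on C1 were thought to help somewhat. The outer oxygen should make O3 a better leaving group than a plain hydroxyl. The forecaster concluded that the four-centre geometry would outweigh both aids and that the barrier should stand above those of shifts through larger rings.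

Where along the path would the transition state stand? The reactant has a trisubstituted double bond and the product a monosubstituted one. The forecaster reasoned that this change would push the transition state slightly toward the product side. It expected the tertiary nature of C1 to keep the forming bond a little longer than the breaking one. It concluded that the transition state would be central, with both carbon-oxygen bonds strongly stretched.

Now the calculation, starting with the two carbon-oxygen distances. For the breaking bond the optimised structures have a C4-O3 distance of 1.42 Å at the reactant end of the path and a C4-O3 distance of 2.17 Å at the transition state. The forecast of 2.05 Å for C4-O3 is 0.12 Å shorter than the calculated value and counts as a hit. For the forming bond the path has a C1-O3 distance of 1.44 Å at the product end of the path and a C1-O3 distance of 2.25 Å at the transition state. The forecast of 2.15 Å for C1-O3 is 0.10 Å shorter than the calculated value and counts as a hit. C4-O3 at the transition state, 2.17 Å, is shorter than C1-O3, 2.25 Å.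

How far has each bond come? Here, by bond order is meant the Wiberg bond order in the IAO basis, by charge the IAO charge, at B3LYP-D3(BJ)/def2-SVP. The transition state holds a C1-O3 bond order of 0.31 at the transition state and a C4-O3 bond order of 0.39. Inside the allyl frame the same structure has a C1-C6 bond order of 1.41 and a C4-C6 bond order of 1.49. C1-O3 has covered 33% of the way to its product bond order, and C4-O3 has covered 59% of the way to its product bond order. The two forming and breaking bonds have made 46% of their change in bond order on average. The blind forecast that the transition state would be central holds: the transition state is central. C4-O3 is further along than C1-O3 at the transition state, and along the path C4-O3 changes before C1-O3. Along the path the bonds change in one stage.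

What motion carries the molecule across? The saddle point has a single imaginary frequency of 234i cm-1. In that motion, C4-O3 makes up 75% of the stretching of the two forming and breaking bonds in the imaginary mode, and C1-O3 makes up 25% of the stretching of the two forming and breaking bonds in the imaginary mode.

Where does the charge go? The tertiary carbon shows C1 with a charge of 0.06 e at the reactant end of the path and C1 with a charge of 0.16 e at the transition state. The primary carbon shows C4 with a charge of -0.03 e at the reactant end of the path and C4 with a charge of -0.16 e at the transition state. The migrating oxygen shows O3 with a charge of -0.24 e at the reactant end of the path and O3 with a charge of -0.36 e at the transition state.

How high is the climb, and how do the two ends of the path compare? Barriers are counted from the minimum at the reactant end of the path; unless something else is named they are given in electronic energy, in the gas phase, at ωB97M-V/def2-TZVP//B3LYP-D3(BJ)/def2-SVP. The calculation gives the step a reaction energy in electronic energy between the minima at the two ends of the path at ωB97M-V/def2-TZVP//B3LYP-D3(BJ)/def2-SVP in the gas phase that comes to -1.5 kcal/mol. On the geometries optimised at B3LYP-D3(BJ)/def2-SVP, the saddle point's and those of the minima on both sides, the barrier in electronic energy above the minimum at the reactant end of the path in the gas phase comes to 49.2 kcal/mol at B3LYP-D3(BJ)/def2-SVP, 59.8 kcal/mol at M06-2X/def2-TZVP and 55.2 kcal/mol at ωB97M-V/def2-TZVP. The blind forecast of 42.0 kcal/mol for the barrier in electronic energy above the minimum at the reactant end of the path at ωB97M-V/def2-TZVP//B3LYP-D3(BJ)/def2-SVP in the gas phase lies 13.2 kcal/mol under the calculated value.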